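`O=[N+]([O-])c1ccc([C:8]#[N+:3][O-:7])cc1.C[C:5](F)=[CH2:1]`

What has to happen to the bonds C8-C1, O7-C5, C8-N3 and C1-C5 in `O=[N+]([O-])c1ccc([C:8]#[N+:3][O-:7])cc1.C[C:5](F)=[CH2:1]>>C[C@:5]1(F)[O:7][N:3]=[C:8](c2ccc([N+](=O)[O-])cc2)[CH2:1]1`?

The step drawn here, read from left to right, is a 1,3-dipolar cycloaddition of a nitrile oxide to an alkene.

Two bonds form, C8-C1 and O7-C5, and no bond is drawn as breaking. C8-N3 drops from a triple bond to a double bond, and C1-C5 drops from a double bond to a single bond.

What are the two molecules that meet? The first is a nitrile oxide with the chain C8, N3, O7. N3 carries a positive formal charge and O7 a negative one. C8 bears a benzene ring, and a nitro group stands on that ring at the para position. The second molecule is an alkene with two different ends. C1 is a bare methylene end, while C5 carries a fluorine atom and a methyl group.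

What do the reacting atoms look like in the product? A five-membered ring is drawn, an isoxazoline, with the sequence O7, N3, C8, C1, C5. N3 and O7 carry no formal charge in it. C1 is now a ring methylene between C8 and C5. C5 bears four different substituents, namely fluorine, the methyl group, O7 and C1, and it is drawn as a stereocentre with one defined configuration.

Each barrier stands above the separated molecules; a solvent model enters by single points alone, on the geometries optimised in the gas phase; barriers are told in electronic energy, at B3LYP-D3(BJ)/def2-SVP.

In the gas phase this step's barrier is 8.8 kcal/mol; in a conductor-like polarizable continuum model of acetonitrile it is 9.8 kcal/mol; the shift with the change of medium is +1.0 kcal/mol.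

In the class as counted, 1,540 steps, the same change of medium shifts the barrier by +1.6 kcal/mol in the median, and by +0.8 kcal/mol to +3.0 kcal/mol in eight of ten; this step belongs to those counted and lies within that span.

For a further step that belongs to this class, add 1.6 kcal/mol to the value in the gas phase, and the result estimates that step's barrier in the conductor-like model of acetonitrile; that estimate has a margin of 1.4 kcal/mol, the span's greatest distance from the median; the margin is as wide as the shift scatters in the class and says nothing of a model's accuracy; the margin of this class is larger than half of its median shift (1.4 kcal/mol against 1.6 kcal/mol): in eight of ten counted steps the barrier shifts the same way, by +0.8 kcal/mol at one end and +3.0 kcal/mol at the other.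

On the present step 8.8 kcal/mol plus 1.6 kcal/mol comes out at 10.4 kcal/mol; computed in the conductor-like model of acetonitrile, the barrier is 9.8 kcal/mol, so that 0.6 kcal/mol lies between the two, inside the margin; with nothing added the gap would be 1.0 kcal/mol.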